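Look first at what sits on the reacting atoms. In `CO[c:5]1o[cH:3][cH:9][cH:6]1`, a five-membered ring, C5 carries a methoxy group and is joined to the ring oxygen, as is C3, which carries only hydrogen. In `CC(=O)/[CH:1]=[CH:8]/Cl`, C1 bears the acetyl group and C8 the chlorine. What has to happen? C5-C1 forms and C3-C8 forms, C6-C9 rises to a double bond while C1-C8, C5-C6 and C3-C9 drop to single bonds, and the ring oxygen ends as a bridge in `CO[C@@]12C=C[C@@H](O1)[C@@H](Cl)[C@@H]2C(C)=O`. The reacting atoms make a ring of six at the endo transition state.

How high would you set the climb without a computer? The forecaster reasoned that the methoxy group pushes electron density into the furan. It reasoned that the acetyl group pulls density out of the alkene, and that this pairing should make the climb easier than for a plain furan and a plain alkene. For the reaction energy, the forecaster thought that the furan gives up its ring stabilisation for an oxygen-bridged bicycle. It expected two new sigma bonds in place of two pi bonds to leave the product below the reactants all the same.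

Now you need a convention: what follows is electronic energy at ωB97M-V/def2-TZVP on geometries from B3LYP-D3(BJ)/def2-SVP in the gas phase wherever nothing else is named, with each barrier counted from the separated molecules. The saddle point then comes with a barrier of 13.5 kcal/mol in electronic energy above the separated molecules at ωB97M-V/def2-TZVP//B3LYP-D3(BJ)/def2-SVP in the gas phase. On the height of the climb, the blind forecast of 14.0 kcal/mol for the barrier in electronic energy above the separated molecules at ωB97M-V/def2-TZVP//B3LYP-D3(BJ)/def2-SVP in the gas phase was 0.5 kcal/mol too high, which counts as a hit. The blind forecast of -16.0 kcal/mol for the reaction energy in electronic energy between the separate, relaxed molecules of the two sides at ωB97M-V/def2-TZVP//B3LYP-D3(BJ)/def2-SVP in the gas phase was 2.5 kcal/mol too high.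

Is that the only way to quote this saddle point? There are others, and you can walk through them in turn. Zero-point energy is the vibrational energy that a molecule keeps even in its lowest state. With it included, going from electronic energy to electronic energy with zero-point energy at B3LYP-D3(BJ)/def2-SVP in the gas phase moves the barrier, counted from the separated molecules, by 0.9 kcal/mol, which counts as about the same. One kind further, going from electronic energy to enthalpy at B3LYP-D3(BJ)/def2-SVP in the gas phase moves the barrier, counted from the separated molecules, by 0.5 kcal/mol, which counts as about the same. What about free energy? Here going from electronic energy to free energy (harmonic, 1 atm) at B3LYP-D3(BJ)/def2-SVP in the gas phase raises the barrier, counted from the separated molecules, by 14.0 kcal/mol. With the other treatment of the low modes you get a barrier of 28.3 kcal/mol in free energy (low modes after Grimme, 1 atm) above the separated molecules at ωB97M-V/def2-TZVP//B3LYP-D3(BJ)/def2-SVP in the gas phase. Change the standard state as well, and the same saddle point carries a barrier of 26.5 kcal/mol in free energy (low modes after Grimme, 1 M) above the separated molecules at ωB97M-V/def2-TZVP//B3LYP-D3(BJ)/def2-SVP in the gas phase.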